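`Cl[C:2]1=[CH:5]C[CH:1]=[CH:6]1.CNC(=O)[CH:4]=[CH2:9]`

Two new bonds have to be made here, C5-C9 and C1-C4, and nothing is cut outright. The diene is `Cl[C:2]1=[CH:5]C[CH:1]=[CH:6]1`, a five-membered ring that carries chlorine on C2. The alkene partner is `CNC(=O)[CH:4]=[CH2:9]`, where C4 bears the methylamide group and C9 is the free methylene end. As drawn, C5-C2 drops to a single bond, C6-C1 drops to a single bond and C9-C4 drops to a single bond, while C2-C6 rises to a double bond. The product `CNC(=O)[C@@H:4]1[C@H:1]2C[C@H:5]([C:2](Cl)=[CH:6]2)[CH2:9]1` is a bridged bicycle with chlorine still on C2.

At the saddle point the reacting atoms C1, C6, C2, C5, C9 and C4 form a ring of six atoms. The approach located is endo, and the amide carbonyl group is s-cis to the reacting C9-C4 double bond.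

How high is the climb to that point, and what does the step give back at the end? A word on conventions comes before any energy: the level is B3LYP-D3(BJ)/def2-SVP in the gas phase and the energies are given in electronic energy, unless something else is named; a barrier is counted from the separated molecules. The structures were optimised there, and this search yields a barrier of 7.3 kcal/mol in electronic energy above the separated molecules at B3LYP-D3(BJ)/def2-SVP in the gas phase. For the whole step the result is a reaction energy of -29.1 kcal/mol in electronic energy between the separate, relaxed molecules of the two sides at B3LYP-D3(BJ)/def2-SVP in the gas phase.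

What does a chemist read for this step when the energies are taken again at other levels on those optimised structures? I start by keeping the method name and changing the basis set. That single point delivers a barrier of 11.8 kcal/mol in electronic energy above the separated molecules at B3LYP-D3(BJ)/def2-TZVP//B3LYP-D3(BJ)/def2-SVP in the gas phase. Set against the starting value, going from B3LYP-D3(BJ)/def2-SVP to B3LYP-D3(BJ)/def2-TZVP//B3LYP-D3(BJ)/def2-SVP, in electronic energy in the gas phase, raises the barrier, counted from the separated molecules, by 4.5 kcal/mol. The accompanying figure for the step is a reaction energy of -21.6 kcal/mol in electronic energy between the separate, relaxed molecules of the two sides at B3LYP-D3(BJ)/def2-TZVP//B3LYP-D3(BJ)/def2-SVP in the gas phase.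

Next comes the other level that shares the starting basis set, which has a barrier of 4.9 kcal/mol in electronic energy above the separated molecules at PBE0-D3(BJ)/def2-SVP//B3LYP-D3(BJ)/def2-SVP in the gas phase. Here going from B3LYP-D3(BJ)/def2-SVP to PBE0-D3(BJ)/def2-SVP//B3LYP-D3(BJ)/def2-SVP, in electronic energy in the gas phase, lowers the barrier, counted from the separated molecules, by 2.4 kcal/mol. With it goes a reaction energy of -39.2 kcal/mol in electronic energy between the separate, relaxed molecules of the two sides at PBE0-D3(BJ)/def2-SVP//B3LYP-D3(BJ)/def2-SVP in the gas phase.

The remaining pair share one method name and differ in basis set. One of them returns a barrier of 9.5 kcal/mol in electronic energy above the separated molecules at M06-2X/6-31G(d)//B3LYP-D3(BJ)/def2-SVP in the gas phase. In this case going from B3LYP-D3(BJ)/def2-SVP to M06-2X/6-31G(d)//B3LYP-D3(BJ)/def2-SVP, in electronic energy in the gas phase, raises the barrier, counted from the separated molecules, by 2.2 kcal/mol. Its value for the step is a reaction energy of -34.3 kcal/mol in electronic energy between the separate, relaxed molecules of the two sides at M06-2X/6-31G(d)//B3LYP-D3(BJ)/def2-SVP in the gas phase.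

Its companion comes out with a barrier of 11.0 kcal/mol in electronic energy above the separated molecules at M06-2X/6-311+G(d,p)//B3LYP-D3(BJ)/def2-SVP in the gas phase. The step there has a reaction energy of -30.2 kcal/mol in electronic energy between the separate, relaxed molecules of the two sides at M06-2X/6-311+G(d,p)//B3LYP-D3(BJ)/def2-SVP in the gas phase. For the climb, going from B3LYP-D3(BJ)/def2-SVP to M06-2X/6-311+G(d,p)//B3LYP-D3(BJ)/def2-SVP, in electronic energy in the gas phase, raises the barrier, counted from the separated molecules, by 3.7 kcal/mol.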